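`CS[C:4](=[S:3])[O:5][C@H:2](C(C)=O)[CH2:1]C(C)C`

Look first at C2, which carries an acetyl group and the oxygen O5. Its neighbour C1 carries an isopropyl group and the hydrogen H1. O5 leads on to C4, which bears the thiocarbonyl sulfur S3 and a methylthio group. Write the step out and you have `CS[C:4](=[S:3])[O:5][C@H:2](C(C)=O)[CH2:1]C(C)C>>CS[C:4]([SH:3])=[O:5].CC(=O)/[CH:2]=[CH:1]\C(C)C`.

The step drawn here, read from left to right, is a Chugaev elimination.

What must change? H1-S3 forms, H1-C1 breaks and C2-O5 breaks. C1-C2 rises to a double bond, O5-C4 rises to a double bond, and C4-S3 drops to a single bond. At the transition state the reacting atoms form a ring of six atoms, and the path you are looking at is the s-cis one.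

How high should this climb be, judged from the structures alone? The forecaster pictured one cyclic transition state, with the hydrogen transfer and the carbon-oxygen cleavage running together. It reasoned that the acetyl group on C2 should ease the climb somewhat, since the developing double bond would be conjugated with the ketone. The same group was thought to disfavour the partial positive charge building at C2. The forecaster judged the isopropyl group beside H1 to be only weakly activating. It expected the s-cis arrangement, with the acetyl and isopropyl groups on one side, to cost a little. The forecaster concluded that the barrier should be typical of six-membered eliminations.

And the overall energy? The forecaster reasoned that the bonds broken and formed would be uphill on their own. It expected the change from thiocarbonyl to carbonyl to return a large part of that, with the conjugated enone helping further. It concluded that the reaction energy should stay positive.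

Now to the calculation. The level is ωB97M-V/def2-TZVP//B3LYP-D3(BJ)/def2-SVP in the gas phase and the energies are given in electronic energy, unless something else is named; a barrier is counted from the reactant at its lowest located minimum. For this saddle point the calculation finds a 44.3 kcal/mol barrier in electronic energy above the reactant at its lowest located minimum at ωB97M-V/def2-TZVP//B3LYP-D3(BJ)/def2-SVP in the gas phase. The blind forecast of 37.0 kcal/mol for the barrier in electronic energy above the reactant at its lowest located minimum at ωB97M-V/def2-TZVP//B3LYP-D3(BJ)/def2-SVP in the gas phase lies 7.3 kcal/mol under the calculated value.

What happens when you keep the geometries and change the level? With the saddle point and the minima on both sides kept as optimised at B3LYP-D3(BJ)/def2-SVP, the barrier in electronic energy above the reactant at its lowest located minimum in the gas phase comes to 36.4 kcal/mol at B3LYP-D3(BJ)/def2-SVP, 45.9 kcal/mol at M06-2X/6-31G(d), 44.0 kcal/mol at ωB97X-D/def2-SVP and 44.3 kcal/mol at ωB97M-V/def2-TZVP. Set two of these against the geometry's own level. In electronic energy in the gas phase, the change from B3LYP-D3(BJ)/def2-SVP to M06-2X/6-31G(d)//B3LYP-D3(BJ)/def2-SVP raises the barrier, counted from the reactant at its lowest located minimum, by 9.5 kcal/mol. In electronic energy in the gas phase, the change from B3LYP-D3(BJ)/def2-SVP to ωB97X-D/def2-SVP//B3LYP-D3(BJ)/def2-SVP raises the barrier, counted from the reactant at its lowest located minimum, by 7.6 kcal/mol.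

And the medium? Going from the gas phase to the SMD (solvation model based on density) continuum model of toluene at B3LYP-D3(BJ)/def2-SVP, in electronic energy, moves the barrier, counted from the reactant at its lowest located minimum, by 0.1 kcal/mol, which counts as about the same. Going from the gas phase to a conductor-like polarizable continuum model of toluene at B3LYP-D3(BJ)/def2-SVP, in electronic energy, moves the barrier, counted from the reactant at its lowest located minimum, by 0.5 kcal/mol, which counts as about the same. One continuum case remains: going from the gas phase to the SMD (solvation model based on density) continuum model of acetonitrile at B3LYP-D3(BJ)/def2-SVP, in electronic energy, lowers the barrier, counted from the reactant at its lowest located minimum, by 1.1 kcal/mol.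

Where does the step lead? The path ends with a 2.7 kcal/mol reaction energy in electronic energy between the minima at the two ends of the path at ωB97M-V/def2-TZVP//B3LYP-D3(BJ)/def2-SVP in the gas phase. The same ends carry a 0.1 kcal/mol reaction energy in electronic energy between the minima at the two ends of the path at B3LYP-D3(BJ)/def2-SVP in the gas phase. The two sides show an 11.8 kcal/mol reaction energy in electronic energy between the separate, relaxed molecules of the two sides at ωB97M-V/def2-TZVP//B3LYP-D3(BJ)/def2-SVP in the gas phase. The blind forecast of 6.0 kcal/mol for the reaction energy in electronic energy between the separate, relaxed molecules of the two sides at ωB97M-V/def2-TZVP//B3LYP-D3(BJ)/def2-SVP in the gas phase lies 5.8 kcal/mol under the calculated value.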